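In `CC[CH:6]=[C:9]=O.CO[CH:7]=[C:5]=O>>CC[C@@H:6]1[C:9](=O)[C@@H:7](OC)[C:5]1=O`, the bonds to be made are C6-C5 and C9-C7, while C6-C9 and C7-C5 each drop to a single bond. As drawn, from left to right, this step is a [2+2] cycloaddition of two ketenes to a cyclobutane-1,3-dione. The ketene that carries the ethyl group has that group and a hydrogen on C6, and C6 is joined by its double bond to C9, the carbon bearing the carbonyl oxygen. In the other ketene, C7 bears a methoxy group and a hydrogen, and its double bond runs to C5, which bears the carbonyl oxygen. The reacting atom C7 is therefore attached directly to an oxygen substituent, whereas the substituent on C6 is attached through carbon. Each new bond runs from the substituted carbon of one ketene to the carbonyl carbon of the other. The product contains a new four-membered ring of carbon atoms, in which the ketone carbons C9 and C5 are separated by C6 on one side and C7 on the other. C6 and C7 are now stereocentres, each bearing its substituent, a hydrogen and two ring bonds. Gas phase, electronic energies, barriers from the separated molecules; the geometries come from B3LYP-D3(BJ)/def2-SVP. This step's barrier is 9.5 kcal/mol at M06-2X/def2-TZVP and 9.7 kcal/mol at ωB97M-V/def2-TZVP: it moves by +0.2 kcal/mol. For that change the class's median is -0.4 kcal/mol over 51 steps computed alike; eight of ten lie between -1.4 kcal/mol and +0.1 kcal/mol; this step lies over the upper end of that span. Little comes from the class's median move, -0.4 kcal/mol, so look to the allowance; take what M06-2X/def2-TZVP gives for the barrier of a next step computed alike, add the class's median, and the result estimates the ωB97M-V/def2-TZVP barrier within an allowance of 1.0 kcal/mol: among the steps counted the allowance covered eight of ten or more. The bare distance between this step's two barriers is 0.2 kcal/mol; the class's median added gives a sum of 9.1 kcal/mol, 0.6 kcal/mol away: within the allowance; on this step the median added makes the miss larger, not smaller; the allowance is the greater distance from the median to an end of the span, so a step past the end nearer the median may still lie within it. This step is not among the 51 steps counted.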